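In `Cl[C:3]#[N+:9][O-:8].CC(C)N(C)[C:5]#[N:6]>>CC(C)N(C)[c:5]1[o:8][n:9][c:3](Cl)[n:6]1`, a chlorine atom sits on C3, the carbon at one end of the reacting chain of `[O-:8][N+:9]#[C:3]Cl`. C3 is triply bonded to N9, which bears a formal positive charge. N9 is joined to O8, which bears a formal negative charge and is the other end of the chain. In `CC(C)N(C)[C:5]#[N:6]`, C5 is triply bonded to N6 and singly bonded to an amino nitrogen, and that nitrogen carries a methyl group and an isopropyl group. N6 is the terminal atom of this molecule. The step drawn here, read from left to right, is a 1,3-dipolar cycloaddition of a nitrile oxide to a nitrile.

Which atoms of the two molecules become joined? C3 of the chlorine-bearing molecule meets N6 of the other, and the C3-N6 bond forms. O8 meets C5, and the O8-C5 bond forms. Two bonds form, and each links one molecule to the other. At the saddle point, the reacting atoms C3, N9, O8, C5 and N6 form a ring of five atoms.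

What becomes of the bonds already present among these atoms? C3-N9, a triple bond as drawn, drops to a double bond. N6-C5, also a triple bond as drawn, drops to a double bond. N9-O8 is drawn as a single bond on both sides.

What is new in the product? It holds a five-membered ring closed through the two new bonds, and it carries no formal charge. C3 now bears the chlorine and two ring nitrogens, while C5 bears the amino nitrogen, with its methyl and isopropyl groups, along with O8 and N6.

Barriers from the separated molecules, in electronic energy, in the gas phase, on geometries optimised at B3LYP-D3(BJ)/def2-SVP. This step's barrier is 5.2 kcal/mol at B3LYP-D3(BJ)/def2-SVP and 9.4 kcal/mol at ωB97M-V/def2-TZVP: it moves by +4.2 kcal/mol. That move has a median of +3.8 kcal/mol in its class (56 steps computed alike) and runs from +3.1 kcal/mol to +4.5 kcal/mol in eight of ten: this step lies inside that span. The barrier at B3LYP-D3(BJ)/def2-SVP with the class's median added came within 0.7 kcal/mol of the barrier at ωB97M-V/def2-TZVP in eight of ten or more of these steps: allow for as much on a next step of the class. This step's own sum, 9.0 kcal/mol, misses its barrier at ωB97M-V/def2-TZVP by 0.4 kcal/mol: within the allowance; with nothing added the two barriers lie 4.2 kcal/mol apart; this step is one of the 56 steps counted.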